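As drawn in `C[C:6]1=[C:8](C#N)[C@@H:3]2[C:2](Cl)=[CH:11][C@H:5]1[CH2:9][CH2:10]2>>C[c:6]1[cH:5][cH:11][c:2](Cl)[cH:3][c:8]1C#N.[CH2:10]=[CH2:9]`, the reacting atoms C3 and C5 each carry one hydrogen; next to C3 stand C2, which bears the chlorine, and C8, which bears the cyano group, and next to C5 stand C11, which bears a hydrogen, and C6, which bears the methyl group. As drawn, from left to right, this step is a retro-Diels-Alder loss of an alkene from a bicyclooctadiene to an arene. The reactant `C[C:6]1=[C:8](C#N)[C@H:3]2[CH2:10][CH2:9][C@@H:5]1[CH:11]=[C:2]2Cl` is a bicycle with C3 and C5 as its bridgeheads, linked by three bridges of two carbons each: C2 and C11, C8 and C6, and the methylene carbons C10 and C9. The double bonds C11-C2 and C8-C6 lie in two of these bridges, and the third is saturated. The product side has two molecules: the arene `C[c:6]1[cH:5][cH:11][c:2](Cl)[cH:3][c:8]1C#N`, a benzonitrile whose six-membered ring runs through C6, C5, C11, C2, C3 and C8, and ethene `[CH2:10]=[CH2:9]`, made of C9 and C10. C5-C9 and C3-C10 break, and no bond appears between atoms that are unbonded in the reactant. C10-C9 rises to a double bond. C5-C11, C5-C6, C2-C3 and C3-C8, drawn single in the reactant, gain double-bond character in the arene, and C11-C2 and C8-C6 are bonds of that same ring. A reaction energy is the difference between the separate, relaxed molecules of the two sides; the geometries come from B3LYP-D3(BJ)/def2-SVP and stay the same at both levels; the energies are electronic, in the gas phase. The reaction energy of this step is -3.6 kcal/mol at B3LYP/def2-SVP, 3.8 kcal/mol at B3LYP-D3(BJ)/def2-SVP; that is a shift of +7.4 kcal/mol; the two levels give the reaction energy opposite signs. Within the class, over 174 counted steps, the same change of level shifts the reaction energy by +8.0 kcal/mol in the median, by +7.2 kcal/mol to +9.3 kcal/mol in eight of ten; among those counted, this step lies inside that span. As to a further step of the class, the estimate of the reaction energy at B3LYP-D3(BJ)/def2-SVP is the value at B3LYP/def2-SVP plus 8.0 kcal/mol, with a margin of 1.3 kcal/mol, as far as that span reaches from the median; that margin is on the change of level alone. Worked on this step, -3.6 kcal/mol plus 8.0 kcal/mol makes 4.4 kcal/mol; the value computed at B3LYP-D3(BJ)/def2-SVP is 3.8 kcal/mol; the difference, 0.6 kcal/mol, is inside the margin; the rule aside, 7.4 kcal/mol separates the value at B3LYP/def2-SVP from the value at B3LYP-D3(BJ)/def2-SVP.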